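Here is the step as drawn: `C[CH2:3][OH:8].C/[N:7]=[CH:5]/CC1CCC1>>C[CH:3]=[O:8].C[NH:7][CH2:5]CC1CCC1`. Start with the left side. C3 carries a methyl group, the oxygen O8, H3 and one further hydrogen, and O8 carries H8. The other partner has a double bond between C5 and N7. N7 carries a methyl group. C5 carries one hydrogen and a methylene group, and that methylene group leads to a four-membered ring. None of the ring's bonds stands among those drawn as changing.

Compare the two sides and the bookkeeping is plain. H3-C5 forms, H8-N7 forms, H3-C3 breaks and O8-H8 breaks. C3-O8 rises to a double bond and C5-N7 drops to a single bond, which turns the left partner into `CC=O` and the right one into `CNCCC1CCC1`. The step drawn here, read from left to right, is an uncatalysed transfer of two hydrogens from an alcohol to an imine.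

What should a chemist take home as the barrier of this step? How high is the saddle point, what happens to that figure when the kind of energy changes, and what happens when the same structures go to other methods? Where does the step end up?

To have one figure to start from, unless the sentence names something else, read every energy as electronic energy at ωB97M-V/def2-TZVP on geometries from B3LYP-D3(BJ)/def2-SVP in the gas phase and every barrier as measured from the separated molecules. The transfer of H3 and H8 has to get over a 28.9 kcal/mol barrier above the separated molecules, in electronic energy at ωB97M-V/def2-TZVP//B3LYP-D3(BJ)/def2-SVP in the gas phase.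

That figure is the bare electronic energy, and the other kinds of energy can now be taken in turn. With zero-point energy included, the same saddle point shows a 27.2 kcal/mol barrier above the separated molecules, in electronic energy with zero-point energy at ωB97M-V/def2-TZVP//B3LYP-D3(BJ)/def2-SVP in the gas phase. Enthalpy comes next, and here the calculation has a 26.4 kcal/mol barrier above the separated molecules, in enthalpy at ωB97M-V/def2-TZVP//B3LYP-D3(BJ)/def2-SVP in the gas phase. Free energy comes after that, and the harmonic treatment gives a 39.6 kcal/mol barrier above the separated molecules, in free energy (harmonic, 1 atm) at ωB97M-V/def2-TZVP//B3LYP-D3(BJ)/def2-SVP in the gas phase.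

The treatment of low modes after Grimme places each vibration's entropy between that of a harmonic oscillator and that of a free rotor, closer to the rotor the softer the vibration, and leaves zero-point energy and enthalpy harmonic. With that treatment, the saddle point shows a 40.1 kcal/mol barrier above the separated molecules, in free energy (low modes after Grimme, 1 atm) at ωB97M-V/def2-TZVP//B3LYP-D3(BJ)/def2-SVP in the gas phase.

The standard state is the remaining choice on this line. In the harmonic case, changing it leads to a 37.7 kcal/mol barrier above the separated molecules, in free energy (harmonic, 1 M) at ωB97M-V/def2-TZVP//B3LYP-D3(BJ)/def2-SVP in the gas phase. With the low modes treated as just described, it leads to a 38.2 kcal/mol barrier above the separated molecules, in free energy (low modes after Grimme, 1 M) at ωB97M-V/def2-TZVP//B3LYP-D3(BJ)/def2-SVP in the gas phase.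

Now hold the geometries fixed and swap the method alone. Side by side, the barrier in electronic energy above the separated molecules in the gas phase, always with the saddle point and the minima on both sides as optimised at B3LYP-D3(BJ)/def2-SVP, comes to 18.3 kcal/mol at B3LYP-D3(BJ)/def2-SVP, 20.5 kcal/mol at B3LYP-D3(BJ)/6-31G(d), 22.3 kcal/mol at ωB97X-D/def2-SVP, 26.9 kcal/mol at ωB97X-D/def2-TZVP and 28.9 kcal/mol at ωB97M-V/def2-TZVP. Each of these can also be read as a shift from the level that made the geometries. Read that way, going from B3LYP-D3(BJ)/def2-SVP to B3LYP-D3(BJ)/6-31G(d)//B3LYP-D3(BJ)/def2-SVP, in electronic energy in the gas phase, raises the barrier, counted from the separated molecules, by 2.2 kcal/mol. On the same structures, going from B3LYP-D3(BJ)/def2-SVP to ωB97X-D/def2-SVP//B3LYP-D3(BJ)/def2-SVP, in electronic energy in the gas phase, raises the barrier, counted from the separated molecules, by 4.0 kcal/mol. Likewise, going from B3LYP-D3(BJ)/def2-SVP to ωB97X-D/def2-TZVP//B3LYP-D3(BJ)/def2-SVP, in electronic energy in the gas phase, raises the barrier, counted from the separated molecules, by 8.6 kcal/mol.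

That leaves the question of where the step leads. The step has a reaction energy that comes to 2.6 kcal/mol between the minima at the two ends of the path, in electronic energy at B3LYP-D3(BJ)/def2-SVP in the gas phase. It also has a reaction energy that comes to 1.3 kcal/mol between the minima at the two ends of the path, in electronic energy at ωB97M-V/def2-TZVP//B3LYP-D3(BJ)/def2-SVP in the gas phase.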